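Which bonds have to be made, and which have to give something up, in `CC(=O)[CH:6]=[N+:4]=[N-:5].CCC/[CH:3]=[CH:8]/C>>CCC[C@H:3]1[N:5]=[N:4][C@@H:6](C(C)=O)[C@@H:8]1C`? Two bonds are new: C6-C8 forms and N5-C3 forms. Something has to pay for them. C6-N4 drops to a single bond, and C8-C3 drops to a single bond. The acetyl group stands on C6, a propyl chain on C3 and a methyl group on C8, and C3, N5, N4, C6 and C8 end up in one ring. The step drawn here, read from left to right, is a 1,3-dipolar cycloaddition of a diazo compound to an alkene.

Before believing any barrier, a sceptic asks where its structures came from. The saddle point and the minima on both sides were optimised at B3LYP-D3(BJ)/def2-SVP in the gas phase, and every other level here is a single point on those structures. At that saddle point the reacting atoms form a ring of five atoms, and the acetyl carbonyl group is s-trans to the C6-N4 bond.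

What remains open comes as questions. How far does the barrier differ when the level changes and the structures stay put? How high is it at each level? And what becomes of the reaction energy? One convention has to be fixed before any number: unless something else is named, barriers are counted from the separated molecules and given in electronic energy, in the gas phase, at B3LYP-D3(BJ)/def2-SVP.

What does a change of level do to the barrier? Set against B3LYP-D3(BJ)/def2-SVP, M06-2X/def2-TZVP//B3LYP-D3(BJ)/def2-SVP raises the barrier, counted from the separated molecules, by 6.1 kcal/mol; both barriers are in electronic energy in the gas phase. Is that the whole range of answers? A further level has to be asked. Set against B3LYP-D3(BJ)/def2-SVP, ωB97M-V/def2-TZVP//B3LYP-D3(BJ)/def2-SVP raises the barrier, counted from the separated molecules, by 3.9 kcal/mol; both barriers are in electronic energy in the gas phase. Two levels remain, and they form a pair. Take them one after the other. Set against B3LYP-D3(BJ)/def2-SVP, ωB97X-D/def2-SVP//B3LYP-D3(BJ)/def2-SVP raises the barrier, counted from the separated molecules, by 2.9 kcal/mol; both barriers are in electronic energy in the gas phase. For the second of the pair, set against B3LYP-D3(BJ)/def2-SVP, ωB97X-D/def2-TZVP//B3LYP-D3(BJ)/def2-SVP raises the barrier, counted from the separated molecules, by 6.0 kcal/mol; both barriers are in electronic energy in the gas phase.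

A shift needs a starting figure, and the sceptic asks for it now. The calculation starts the count with a barrier that comes to 16.3 kcal/mol above the separated molecules, in electronic energy at B3LYP-D3(BJ)/def2-SVP in the gas phase. Where does each of the other levels place the saddle point, taken in the same order? The list opens with a barrier that comes to 22.4 kcal/mol above the separated molecules, in electronic energy at M06-2X/def2-TZVP//B3LYP-D3(BJ)/def2-SVP in the gas phase. Then comes a barrier that comes to 20.2 kcal/mol above the separated molecules, in electronic energy at ωB97M-V/def2-TZVP//B3LYP-D3(BJ)/def2-SVP in the gas phase. The remaining pair begins with a barrier that comes to 19.2 kcal/mol above the separated molecules, in electronic energy at ωB97X-D/def2-SVP//B3LYP-D3(BJ)/def2-SVP in the gas phase. It closes with a barrier that comes to 22.3 kcal/mol above the separated molecules, in electronic energy at ωB97X-D/def2-TZVP//B3LYP-D3(BJ)/def2-SVP in the gas phase.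

What of the two ends of the path, with the saddle point left aside? Each level has an answer there too, and the sceptic keeps to the same order. The step starts this second list with a -27.8 kcal/mol reaction energy between the separate, relaxed molecules of the two sides, in electronic energy at B3LYP-D3(BJ)/def2-SVP in the gas phase. Next stands a -28.8 kcal/mol reaction energy between the separate, relaxed molecules of the two sides, in electronic energy at M06-2X/def2-TZVP//B3LYP-D3(BJ)/def2-SVP in the gas phase. After that comes a -33.5 kcal/mol reaction energy between the separate, relaxed molecules of the two sides, in electronic energy at ωB97M-V/def2-TZVP//B3LYP-D3(BJ)/def2-SVP in the gas phase. The pair brings a -35.9 kcal/mol reaction energy between the separate, relaxed molecules of the two sides, in electronic energy at ωB97X-D/def2-SVP//B3LYP-D3(BJ)/def2-SVP in the gas phase. The list ends with a -30.5 kcal/mol reaction energy between the separate, relaxed molecules of the two sides, in electronic energy at ωB97X-D/def2-TZVP//B3LYP-D3(BJ)/def2-SVP in the gas phase.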